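`C[Si](C)(C)O[C:6]([CH2:5][SiH:9](C)C)=[O:1]>>C[Si](C)(C)O[C:6](=[CH2:5])[O:1][SiH:9](C)C`

`C[SiH:9](C)[CH2:5][CH:6]=[O:1]>>C[SiH:9](C)[O:1][CH:6]=[CH2:5]`

The two reactions shown share their class: either one, taken from left to right as drawn, is a 1,3-shift of a silyl group from carbon to oxygen.

One group separates the two reactions: on C6 the trimethylsiloxy member carries a trimethylsiloxy group, and the hydrogen member carries a hydrogen atom. On the left-hand side, each member has a carbonyl group, with C6 double-bonded to O1 and a methylene carbon, C5, attached to C6. C5 also bears a dimethylsilyl group through Si9. In the trimethylsiloxy member the left-hand molecule is a trimethylsilyl ester; in the hydrogen member it is an aldehyde. On the right-hand side, C5 is a methylene end double-bonded to C6, and O1 stands between C6 and Si9. The right-hand molecule of the trimethylsiloxy member is a ketene silyl acetal, with two silylated oxygens on C6; that of the hydrogen member is a silyl enol ether. Both reactions change the same bonds. The right-hand side has the new Si9-O1 bond, and the Si9-C5 bond is gone. C5-C6 rises to a double bond, and C6-O1 drops to a single bond. The changed group sits directly on C6 on both sides, and C6 is an atom whose bonds change. In the trimethylsiloxy member, the group's oxygen is the atom bonded to C6, and its silicon is bonded to that oxygen.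

Right-hand side less left-hand side, taken between the reactant and the product, each at its lowest located minimum: that is either member's reaction energy; lower means more negative or less positive, and a lower member is named only where the two differ by more than 1.0 kcal/mol; reactants and products keep the structures optimised at B3LYP-D3(BJ)/def2-SVP, at whichever level their energy is computed; the four reaction energies are electronic energies, computed for the gas phase. For the reaction energy at B3LYP/def2-SVP the calculation returns 6.2 kcal/mol for the trimethylsiloxy member and -10.1 kcal/mol for the hydrogen member; the hydrogen member's reaction energy is the lower of the two, by 16.3 kcal/mol. The trimethylsiloxy member's reaction energy at B3LYP-D3(BJ)/def2-SVP amounts to 6.4 kcal/mol, the hydrogen member's to -9.5 kcal/mol; the two differ by 15.9 kcal/mol, with the hydrogen member the lower. Run the hydrogen member's reaction forwards and the trimethylsiloxy member's backwards, on paper: the energy of that exchange is the hydrogen member's reaction energy less the trimethylsiloxy member's. Between B3LYP/def2-SVP and B3LYP-D3(BJ)/def2-SVP the shifts in reaction energy are +0.2 kcal/mol for the trimethylsiloxy member, +0.6 kcal/mol for the hydrogen member; the difference reads -16.3 kcal/mol at B3LYP/def2-SVP and -15.9 kcal/mol at B3LYP-D3(BJ)/def2-SVP and so changes by 0.4 kcal/mol. In this class, where 196 pairs of 185 reactions are counted, a reaction energy shifts by 1.4 kcal/mol in the median, a difference by 0.6 kcal/mol (sizes only); eight in ten differences change by 1.4 kcal/mol at most; ranking is possible at B3LYP/def2-SVP for 156 pairs: at B3LYP-D3(BJ)/def2-SVP the ranking comes out the same in 135, opposite in none, too close to call in 21; this pair is one of the pairs counted for the class. For a pair of the class that was not counted, the difference at B3LYP/def2-SVP is kept as the estimate at B3LYP-D3(BJ)/def2-SVP, with 1.4 kcal/mol either way covering eight cases out of ten; the lower member stays the lower in 135 of 156 pairs that can be ranked; single reaction energies are shifted at least twice as much, 1.4 kcal/mol against 0.6 kcal/mol in the median; the 1.4 kcal/mol reflects how the differences scatter, not how accurate either level is. The rule, applied to this pair, misses by 0.4 kcal/mol, within the 1.4 kcal/mol allowed; and the hydrogen member keeps the lower reaction energy from B3LYP/def2-SVP to B3LYP-D3(BJ)/def2-SVP.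

How often such an estimate holds was counted on some computed cases of the class; for further cases it may hold less often.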